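The bonds that change carry their atom labels in the reaction as drawn: `CC(=O)[CH:6]=[N+:9]=[N-:4].CCC[C:3]#[N:1]>>CCC[C:3]1=[N:1][N:4]=[N:9][C@H:6]1C(C)=O`. As drawn, from left to right, this step is a 1,3-dipolar cycloaddition of a diazo compound to a nitrile.

Two bonds have to be made, C6-C3 and N4-N1, and the partners supply their atoms. In the diazo compound `CC(=O)[CH:6]=[N+:9]=[N-:4]`, the reacting part is a row of three atoms: C6, N9 and N4. C6 bears one hydrogen and an acetyl group, whose carbonyl carbon is joined directly to C6 and carries a methyl group. C6 is drawn with a double bond to N9, and N9 with a double bond to N4. The central atom N9 carries a formal positive charge, and the terminal atom N4 carries a formal negative charge.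

In the nitrile `CCC[C:3]#[N:1]`, the reacting part is the triple bond between C3 and N1. C3 bears an unbranched propyl chain, and N1 is a terminal atom with no other substituent.

The two outer atoms of the diazo row bond to the two atoms of the nitrile: C6 to C3, and N4 to N1. C6-N9 drops to a single bond, and C3-N1 drops to a double bond. N9-N4 is drawn as a double bond on both sides of the arrow. The acetyl group and the propyl chain stay on their atoms, and the carbonyl group of the acetyl unit is drawn unchanged.

What is new in `CCC[C:3]1=[N:1][N:4]=[N:9][C@H:6]1C(C)=O` is a ring of five atoms, closed by the bonds C6-C3 and N4-N1, and drawn with formal charges on none of its atoms. C6 now bears the hydrogen, the acetyl group, N9 and C3, and it is drawn as a stereocentre. C3 bears the propyl chain, C6 and N1.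

B3LYP-D3(BJ)/def2-SVP for energies, geometries and harmonic frequencies alike, ideal gases at 298.15 K and 1 atm each; in this class two molecules meet at the saddle point, and barriers count from the separated molecules. A Gibbs free energy of activation adds to the electronic barrier the changes in zero-point energy, thermal enthalpy and, times minus the temperature, entropy. In electronic energy 21.5 kcal/mol, in free energy 35.9 kcal/mol: this reaction's correction comes to +14.4 kcal/mol. By itself the entropy term is +13.7 kcal/mol: two molecules that moved freely are one unit at the saddle point, and that motion is now vibration. 47 reactions counted for the class: a median correction of +13.9 kcal/mol, four in five between +12.7 kcal/mol and +14.6 kcal/mol; here it lies inside that range. What to try on a further reaction of the class: add 13.9 kcal/mol, allow a margin of 1.2 kcal/mol; at least four cases in five stayed inside that. For this reaction the sum is 35.4 kcal/mol, the computed barrier 35.9 kcal/mol: a gap of 0.5 kcal/mol, inside the margin.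

How often such an estimate holds was counted on some computed cases of the class; for further cases it may hold less often.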